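Begin with what stays put. The fused pair of aromatic rings with its carbonyl group and its ring hydrogen on nitrogen, the second fused pair of rings with its fluorine, and the bond joining those pairs are the same at both ends of this step. You see all of them here: `c1(-c2nc3c([nH]c([n:8]3[C@H:5]3[CH2:2][CH2:1][C@@:7]([CH3:6])([CH2:4][CH2:3]3)[OH:9])=O)cn2)cnc2n1cc(F)cc2`

No bond forms or breaks: this is a cyclohexane ring leaving its chair.

Trace that ring on the labels as C7-C1-C2-C5-C3-C4, then return from C4 to C7. Look at its arms: C1 and C2 form the path from C7 to C5 on the first side, and C4 and C3 form the path on the other. Those four carbons carry only hydrogens. All the substitution sits at C7 and C5, at opposite corners of the ring. C7 holds the methyl carbon C6 and the hydroxyl oxygen O9. C5 holds N8, the ring nitrogen that ties this ring to the fused core beside the carbonyl group.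

The source of both energies and geometries is OrbMol v2, which is a neural network potential.

The drawing gives you the connections and leaves the directions open. Which way does each of those groups point? In the chair, C6 on C7 is axial, O9 on C7 is equatorial and N8 on C5 is equatorial. Is this the lower chair of the pair? Whether this chair is the lower of the two was not computed. What does the ring become? A chair stands at the start and a twist-boat at the end. How deep is its pucker along the way? The ring's puckering amplitude moves from 0.56 Å through 0.56 Å at the saddle to 0.77 Å.

The potential approximates ωB97M-V with def2-TZVPD.

Now leave the shapes and turn to the energies, with the same ring atoms in view.

Gas-phase electronic energy is meant, measured from the starting form.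

What does the climb cost? The chair faces a barrier of 11.1 kcal/mol.

The path began from one starting conformer.

Where does the walk finish? The step ends 5.6 kcal/mol above its start. The twist-boat, in its turn, faces a barrier of 5.5 kcal/mol for the way back.

The opposite chair lies beyond this step and was left out.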